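In the alkene `CN(C)C(=O)[CH:6]=[CH2:2]` a dimethylcarbamoyl group sits directly on C6, and in the alkene `N#CC[CH:6]=[CH2:2]` a cyanomethyl group sits on the same atom, with a methylene between C6 and the cyano group. C2, the other alkene carbon, carries only hydrogen in both. Both alkenes meet the nitrile ylide `[CH:8]#[N+:1][CH2-:5]`. C8 of the ylide bonds to C6 and C5 bonds to C2, as drawn for the dimethylcarbamoyl member in `[CH:8]#[N+:1][CH2-:5].CN(C)C(=O)[CH:6]=[CH2:2]>>CN(C)C(=O)[C@H:6]1[CH:8]=[N:1][CH2:5][CH2:2]1` and for the cyanomethyl member in `[CH:8]#[N+:1][CH2-:5].N#CC[CH:6]=[CH2:2]>>N#CC[C@H:6]1[CH:8]=[N:1][CH2:5][CH2:2]1`. The product in each case is a five-membered ring holding one nitrogen. The one change between the members stands on an atom that takes a new bond: the atom bonded to C6 is a carbonyl carbon in one member and a saturated carbon in the other.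

From these structures the forecaster reasoned that the barrier would depend mainly on how strongly the group on C6 would withdraw electrons from the double bond by conjugation. It reasoned that the cyano group could withdraw only inductively through the methylene and that the alkene would stay an ordinary terminal one. The forecaster expected the amide carbonyl to stay conjugated with the double bond and to leave the alkene clearly polarized. It concluded that the dimethylcarbamoyl member should have the lower barrier by an amount typical of a moderate conjugating acceptor set against an unactivated alkene.

What follows is electronic energy at ωB97M-V/def2-TZVP on geometries from B3LYP-D3(BJ)/def2-SVP in the gas phase, with each barrier counted from the separated molecules, wherever nothing else is named. The blind forecast that the dimethylcarbamoyl member would have the lower barrier holds: the barrier in electronic energy above the separated molecules at ωB97M-V/def2-TZVP//B3LYP-D3(BJ)/def2-SVP in the gas phase for the cyanomethyl member, 5.0 kcal/mol, is higher than that for the dimethylcarbamoyl member, 1.5 kcal/mol. As for the size of the effect, the blind forecast of 4.0 kcal/mol for the gap by which the dimethylcarbamoyl member would lie below the other, both barriers taken in electronic energy above the separated molecules at ωB97M-V/def2-TZVP//B3LYP-D3(BJ)/def2-SVP in the gas phase, came out 0.5 kcal/mol too large, which counts as a hit. With the group on C6 as the sole change, the barrier in electronic energy above the separated molecules at ωB97M-V/def2-TZVP//B3LYP-D3(BJ)/def2-SVP in the gas phase of the dimethylcarbamoyl member lies 3.5 kcal/mol below that of the cyanomethyl member. For comparison, the barrier in electronic energy above the separated molecules at B3LYP-D3(BJ)/def2-SVP in the gas phase for the cyanomethyl member, 2.4 kcal/mol, is higher than that for the dimethylcarbamoyl member, -1.0 kcal/mol.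

By bond order is meant the Wiberg bond order in the IAO basis, by charge the IAO charge, at B3LYP-D3(BJ)/def2-SVP. The transition state is early in both members. The transition state of the dimethylcarbamoyl member is s-cis, with the carbonyl oxygen on the same side of its bond to C6 as the double bond C6-C2. For the two forming bonds, C5-C2 and C8-C6 are about equally far along at the transition state of the cyanomethyl member. On how evenly the bonds change, the synchronicity at the transition state of the dimethylcarbamoyl member, 0.83, is smaller than that at the transition state of the cyanomethyl member, 0.96. The two members are about the same in the mean share of their change in bond order that the two forming bonds have made, the charge on C8 and the charge on C5, all at the transition state. At the end of the step, the reaction energy in electronic energy between the separate, relaxed molecules of the two sides at ωB97M-V/def2-TZVP//B3LYP-D3(BJ)/def2-SVP in the gas phase for the cyanomethyl member, -76.2 kcal/mol, and that for the dimethylcarbamoyl member, -76.7 kcal/mol, are about the same.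

Then come the two alkene carbons. The charge on C6 at the transition state of the cyanomethyl member, -0.14 e, is more positive than that at the transition state of the dimethylcarbamoyl member, -0.20 e. The charge on C2 at the transition state of the cyanomethyl member, -0.32 e, is more negative than that at the transition state of the dimethylcarbamoyl member, -0.28 e. How does the charge on C2 stand beside the barrier?

In this pair the lower barrier in electronic energy above the separated molecules at ωB97M-V/def2-TZVP//B3LYP-D3(BJ)/def2-SVP in the gas phase goes with the less negative charge on C2 at the transition state.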